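`CC[C:8](C)=[C:4]=O.CC(C)[CH:1]=[O:2]`

Let us start with the bonds that have to be made: C8-C1 forms and C4-O2 forms. Now the ones that stay but lose an order: C8-C4 drops to a single bond, and C1-O2 drops to a single bond. Those four bonds involve just four atoms, C8, C4, C1 and O2, so we put them at the centre of the board.

Where do they sit? In the ketene `CC[C:8](C)=[C:4]=O`, C8 carries an ethyl and a methyl group and is double-bonded to C4, and C4 also holds its own oxygen. In the aldehyde `CC(C)[CH:1]=[O:2]`, C1 carries an isopropyl group and a hydrogen and is double-bonded to O2. Both molecules enter whole, and nothing leaves.

Let us draw the result. The product `CC[C@:8]1(C)[C:4](=O)[O:2][C@@H:1]1C(C)C` is a lactone with a four-membered ring. One ring carbon bears the ethyl and methyl groups, and the ring carbon next to it bears the isopropyl group and the hydrogen. In that product C8 is bonded to four carbons, and C4 keeps its own oxygen as the carbonyl oxygen of the ring.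

That leaves us with four open questions. How high is the barrier? Where along the path does the transition state lie? Do C4-O2 and C8-C1 change together, or one after the other? And in how many stages does the path run?

We need two conventions on the board. Barriers are counted from the complex of the two partners; unless something else is named they are given in electronic energy, in the gas phase, at B3LYP-D3(BJ)/def2-SVP. For the bonds, the bond orders are of Wiberg's kind, in the IAO basis.

Now we walk the path from the reactant end, keeping our eyes on the two contacts C8-C1 and C4-O2. Our first stop is on the climb. 25% into the stretch of the path in which the bonds change, the electronic energy at B3LYP-D3(BJ)/def2-SVP in the gas phase stands at 26.7 kcal/mol above the complex of the two partners; C8-C1 is 2.31 Å long (bond order 0.25), C4-O2 is 1.92 Å long (0.31).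

Where is the top? The transition state comes at 28% of the stretch of the path in which the bonds change, and judged by how far the bond changes have come, the transition state is early.

How high is that top? The saddle point stands at a barrier of 26.9 kcal/mol in electronic energy above the complex of the two partners at B3LYP-D3(BJ)/def2-SVP in the gas phase. Right beside it we set a barrier of 28.2 kcal/mol in electronic energy above the complex of the two partners at ωB97M-V/def2-TZVP//B3LYP-D3(BJ)/def2-SVP in the gas phase.

Now we turn to the two new bonds at the saddle point. Which of C4-O2 and C8-C1 has come further there? At the transition state, C4-O2 and C8-C1 are about equally far along.

We stay with these two bonds and follow each one through its change. C4-O2 reaches half of its change at 35% of the stretch of the path in which the bonds change, and C8-C1 reaches half of its change at 38% of that stretch.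

How many stages do we count along the whole path? The path runs in one stage.

Our last stop is the product end, where we look once more at the two new bonds of the ring. 98% into the stretch of the path in which the bonds change, the electronic energy at B3LYP-D3(BJ)/def2-SVP in the gas phase stands at 12.5 kcal/mol below the complex of the two partners; C8-C1 is 1.62 Å long (bond order 0.92), C4-O2 is 1.38 Å long (1.00).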